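How far does the barrier of this step depend on the kind of calculation behind it, and what should I allow for on the next step of its class?

Begin with the groups at the reacting atoms in the reaction as drawn: `CO/[CH:2]=[CH:6]/COC/[CH:9]=[CH:7]/[CH:4]=[CH2:5]>>CO[C@@H:2]1[CH2:5][CH:4]=[CH:7][C@@H:9]2COC[C@H:6]21`. The step drawn here, read from left to right, is an intramolecular Diels-Alder reaction.

The reactant is one open chain, and every reacting atom in it is a carbon. C2 carries a methoxy group and one hydrogen, and it is double-bonded to C6. C6 carries one hydrogen and a methylene group, and that methylene is joined through an ether oxygen to a second methylene, which sits on C9. This three-atom link of methylene, oxygen and methylene ties the two reacting parts into one molecule. C9 is double-bonded to C7, C7 is singly bonded to C4, and C4 is double-bonded to C5, a methylene end with no substituent. C7 and C4 each bear one hydrogen. The four-carbon diene therefore runs C9, C7, C4, C5, and its partner is the double bond C2-C6, with the methoxy group at C2 and the link at C6.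

Two bonds form: C5-C2 and C9-C6. C2-C6, C5-C4 and C7-C9 each drops to a single bond, and C4-C7 rises to a double bond. The product holds a new six-membered carbon ring of C2, C5, C4, C7, C9 and C6, fused at C9-C6 to a new five-membered ring that contains the oxygen. The methoxy group now stands on the ring carbon C2, and C5 is a ring methylene.

The geometries come from B3LYP-D3(BJ)/def2-SVP; the barriers, electronic energies in the gas phase, count from the reactant at its lowest located minimum. From B3LYP-D3(BJ)/def2-SVP to ωB97M-V/def2-TZVP this step's barrier goes from 29.0 kcal/mol to 33.2 kcal/mol: by +4.2 kcal/mol. Over 329 steps of the class, computed alike, that change has a median of +5.0 kcal/mol; its middle eight tenths run from +4.1 kcal/mol to +6.1 kcal/mol: this step lies inside that span. Add the class's median to a barrier at B3LYP-D3(BJ)/def2-SVP: in eight of ten or more of these steps the sum lay within 1.1 kcal/mol of the barrier at ωB97M-V/def2-TZVP; on a next step of the class allow for as much. This step's own sum, 34.0 kcal/mol, misses its barrier at ωB97M-V/def2-TZVP by 0.8 kcal/mol: within the allowance.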